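`C=[CH:4][CH2:7][C:3](C)=[C:2](N)[NH2:8]>>[H]/[N:8]=[C:2](\N)[C:3](C)=[CH2:7].C=[CH2:4]` is the first reaction, and `C[N:1]([N:6]=O)[CH:10](C)[C:12](=O)O>>C/[N:1]=[CH:10]/C.O=[N:6][C:12](=O)O` is the second reaction.

Which barrier stands higher, that of the allyl-bearing diaminoalkene shedding ethene or that of the nitroso amino acid splitting into an imine and a nitroso-bearing acid, and by how much does the gap between them change on the way from electronic energy to free energy?

The starting molecule of the first reaction is an open chain with two carbon-carbon double bonds, an inner one and one at the end of an allyl group. The inner double bond joins C2 and C3. C2 carries two amino groups, and N8 is the nitrogen of one of them. N8 holds H8 and one further hydrogen. C3 carries a methyl group and the methylene carbon C7. C7 is bonded to C4, the carbon of the vinyl end that holds one hydrogen; the terminal methylene beyond it bears no label. The hydrogens of this molecule sit on the two amino nitrogens, the methyl group, C7, C4 and the terminal methylene.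

The atom that travels here is H8. The N8-H8 bond breaks and the C4-H8 bond forms, which carries this hydrogen from a nitrogen to a carbon. The C7-C4 bond breaks too. Between these changes lie three bonds of the chain: C2-N8 rises to a double bond, C2-C3 drops to a single bond, and C7-C3 rises to a double bond. At the transition state the reacting atoms H8, N8, C2, C3, C7 and C4 form a ring of six atoms.

What stands at the end is a pair of new molecules. C4 leaves with its methylene end and with H8 to give ethene. The other product is an amidine: N8 is now an imine nitrogen with one hydrogen, and C2 keeps its plain amino group. C3 keeps its methyl group and now ends in the methylene C7.

The starting molecule of the second reaction is an amino acid whose nitrogen bears a nitroso group. N1 carries a methyl group, the nitroso nitrogen N6 and the carbon C10. C10 carries a methyl group, one hydrogen and the carboxyl carbon C12. C12 holds a carbonyl oxygen and a hydroxyl group. The hydrogens of this molecule sit on the two methyl groups, on C10 and on the hydroxyl oxygen.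

The atom that travels here is N6, and its oxygen goes with it. The N1-N6 bond breaks and the C12-N6 bond forms, which carries the nitroso group from a nitrogen to a carbon. The C10-C12 bond breaks too, and C10-N1 rises to a double bond. At the transition state the reacting atoms N1, N6, C12 and C10 form a ring of four atoms. Every hydrogen stays on the atom that holds it in the drawing.

At the end there stands an imine, with its methyl group still on N1 and its methyl group and hydrogen still on C10. Beside it stands the carboxyl group of C12, which now holds the nitroso group on its carbon.

The two drawings share some bookkeeping. In each reaction one bond forms and two bonds break. In each, one atom passes from a nitrogen to a carbon: a hydrogen in the first reaction, the nitroso nitrogen in the second reaction. Each cuts a carbon-carbon single bond, and each ends with a carbon-nitrogen double bond that the start did not have.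

Elsewhere the drawings part. The first reaction starts from a molecule with two carbon-carbon double bonds and no oxygen. The second reaction starts from a molecule with a nitroso group, a carboxyl group and a bond between two nitrogens. Their rings of reacting atoms are of different size.

Set beside each other, in the first reaction a hydrogen is among the atoms whose bonds form or break, in the second reaction none is; both start from one molecule and end as more than one; the two are paired because their electronic barriers lie within 5.0 kcal/mol, their heavy atoms within three, they share no molecule and are not of one class.

All barriers here stand at ωB97M-V/def2-TZVP on geometries from B3LYP-D3(BJ)/def2-SVP in the gas phase; each barrier is counted from the minimum at the reactant end of the path. A frequency calculation at B3LYP-D3(BJ)/def2-SVP gives the zero-point and thermal terms; the temperature is 298.15 K.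

The first reaction's barrier in kcal/mol: electronic energy 61.2; with zero-point energy 56.5; enthalpy 56.3; free energy (harmonic, 1 atm) 56.7; free energy (low modes after Grimme, 1 M) 56.6.

The barrier of the second reaction, kind by kind, in kcal/mol: 64.8 (electronic energy), 61.4 (with zero-point energy), 61.6 (enthalpy), 61.7 (free energy, harmonic, 1 atm), 61.4 (free energy, low modes after Grimme, 1 M).

From 1 atm to 1 M neither free-energy barrier moves: in each reaction one species becomes one saddle point. Apart from the standard state, the last step moves the first reaction's barrier by -0.1 and the second's by -0.3 kcal/mol: the low modes' treatment after Grimme.

In electronic energy the second reaction's barrier is the higher by 3.6 kcal/mol, in free energy (low modes after Grimme, 1 M) by 4.8 kcal/mol: the gap has grown by 1.2 kcal/mol.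

Zero-point energy gives -1.3, the step to enthalpy -0.4, the step to free energy +0.3 and the last step +0.2 kcal/mol to the first reaction's barrier less the second's; a plus raises the first reaction's barrier against the second's.

No other step moves the gap as far as zero-point energy does; among pairs of this kind (a hydrogen at the changing bonds in one reaction alone; both from one molecule to more than one) chosen as this one is, computed alike, in which one step leads at all, it is that step in 81 of every 100.

Zero-point energy shifts the first reaction's barrier by -4.7 and the second reaction's by -3.4 kcal/mol; the lower of the two steps is the first reaction's.

In the diaminoalkene as drawn, the bond N8-H8 sits in an amino group on C2.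

Counted off the drawings, the first reaction has twelve bonds to hydrogen at its start and the second eight.

The first reaction has twelve modes above 2,500 cm-1 in the reactant and eleven at the saddle point; the second has eight and eight; in both the first count equals the number of bonds to hydrogen atoms; N8-H8, the one bond to hydrogen that breaks in the first reaction, stands beside one such mode that is missing at its saddle point; the second reaction has no bond to hydrogen that breaks and keeps every such mode.

Of the two zero-point steps the modes above 2,500 cm-1 give -4.9 in the first reaction and +0.3 kcal/mol in the second, the lower in the first reaction; all other modes together give +0.2 in the first and -3.7 kcal/mol in the second.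

In this pair, as in 82 of 100 of its kind, the lower zero-point step is that of the reaction with a hydrogen among the atoms whose bonds form or break; here every pair of the kind is counted, whichever step leads, and only the two zero-point steps are compared.

The modes above 2,500 cm-1 are the stretches of the bonds to hydrogen; in the first reaction the hydrogen whose bond breaks has no such stretch at the saddle point, and that stretch's zero-point energy comes off the barrier; all other modes together close again 3.9 kcal/mol of the gap of 5.2 kcal/mol that the modes above 2,500 cm-1 put between the two zero-point steps.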